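Look at what each reacting atom carries in the reaction as drawn: `C/[N:4]=[N+:5](\C)[N-:6]C(=O)C(F)(F)F.N#C[C:8](C#N)=[CH2:1]>>C[N:4]1[N:5](C)[N:6](C(=O)C(F)(F)F)[C:8](C#N)(C#N)[CH2:1]1`.

Take the molecule with the nitrogen chain, `C/[N:4]=[N+:5](\C)[N-:6]C(=O)C(F)(F)F`. Three nitrogens stand in a row: N4, N5 and N6. What sits on N4? A methyl group, and N4 has a double bond to N5. What sits on N5? A second methyl group, and N5 bears the formal positive charge. N6, at the other end of the chain, bears the formal negative charge and a trifluoroacetyl group. Its carbonyl carbon is bonded directly to N6, and the trifluoromethyl group stands on that carbonyl carbon.

Now the partner, `N#C[C:8](C#N)=[CH2:1]`. C1 is a methylene end: it has two hydrogens and a double bond to C8. And C8? It has no hydrogen and bears two cyano groups. The two ends of this double bond are therefore different as drawn: C1 has no substituent other than hydrogen, and C8 has both cyano groups.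

As drawn, from left to right, this step is a 1,3-dipolar cycloaddition of an azimine to an alkene.

Which atoms meet? Read the labels in the product, `C[N:4]1[N:5](C)[N:6](C(=O)C(F)(F)F)[C:8](C#N)(C#N)[CH2:1]1`. N4 is now bonded to C1, and N6 is now bonded to C8. Two bonds form, then: N4-C1 and N6-C8. Does any bond break as drawn? None does. N4-N5 drops to a single bond, and C1-C8 drops to a single bond.

Walk round the product and count: N4, N5, N6, C8, C1, and back to N4. That makes a five-membered ring of three nitrogens and two carbons. What has become of the groups? Each stays where it was. N4 and N5 each keep a methyl group, N6 keeps the trifluoroacetyl group, and C8 keeps both cyano groups. C1 is now a ring methylene between N4 and C8. What about the formal charges on N5 and N6? The product as drawn has none at any atom.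

A bond's progress is the share made of its change in Wiberg bond order from end to end of the path; the energies, electronic, in the gas phase, at B3LYP-D3(BJ)/def2-SVP, count from the complex of the two partners. This step's barrier is 15.5 kcal/mol and its reaction energy -7.2 kcal/mol. At the saddle point N4-C1 measures 1.84 Å (bond order 0.54) and N6-C8 measures 2.54 Å (bond order 0.13). 34%: so far, on the mean, the two forming bonds have come at the saddle point; over 45 steps of the class, computed alike, the median is 39%, and the middle eight tenths run from 35% to 41%: this step lies at the lower edge of that span, within a point of its end. Cut in two at their median reaction energy, -26.9 kcal/mol, these steps part so: the more downhill half has its saddle points at a median of 38%, the other half at 40%: in this class the bonds have come less far at the saddle points of the more downhill steps; this step is of the less downhill half. The 87 classes computed alike, cut in three by their median reaction energies: in the most downhill third (-107.9 kcal/mol to -31.5 kcal/mol) the classes' saddle points lie at a median of 27%, in the middle third at 39%, in the third at the uphill end (-9.5 kcal/mol to +39.7 kcal/mol) at 51%; this step's class, at -26.9 kcal/mol, is of the middle third; for related steps textbooks know this direction, the more downhill the earlier the saddle point, as the Hammond postulate. Within 4 points of the median of this step's class: there lie eight of ten or more of its steps, and so much a next step of the class has to allow for; less far the more downhill that next step is.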